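Student: How high is the barrier for turning `Nc1cc(=O)o[nH]1` into `N[C@]1(C=C=O)NO1`, and what does the saddle point look like compared with what one would say from the drawing alone?

Tutor: Let us begin with what the forecaster had in hand. It saw the two structures, the list of bonds that change, the level and the medium. It saw no energy, no length and no bond order from the calculation. Written with labels, the step is `N[c:9]1[nH][o:4][c:3](=[O:1])[cH:7]1>>N[C@:9]1([CH:7]=[C:3]=[O:1])N[O:4]1`.

Read the drawing with me. The starting molecule is a ring of five atoms. In it O4 is bonded to the ring nitrogen and to C3, and C3 carries the carbonyl oxygen O1. C7 stands between C3 and C9, and C9 bears the amino group. In the product O4 still has its bond to the nitrogen, and both are joined to C9 in a ring of three atoms. C9-O4 forms and C3-O4 breaks. The chain of C7, C3 and O1 now hangs outside that small ring as a ketene.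

Now the reasoning from the structures. The forecaster pictured O4 swinging from C3 over to C9 and bridging the two carbons at the saddle point. The forecaster reasoned that the starting ring is a delocalised system that the amino group and the conjugated carbonyl stabilise further. It reasoned that the product gives all this up for a tight small ring, a weakened bond between nitrogen and oxygen and a ketene. The forecaster thought that the amino group on C9 and the electron flow from C7 into the growing ketene would help somewhat, but it expected this help to be outweighed. A costly step with a large barrier was therefore expected. Since the product should lie well above the reactant, the forecaster concluded that the transition state would be late. It expected C3-O4 to be largely broken there, and it expected C9-O4 to be already fairly short.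

On to the computed path, geometry before energy. The reacting atoms C9, C7, C3 and O4 form a ring of four atoms at the saddle point, which has a single imaginary frequency of 439i cm-1. For the forming bond the optimised structure has C9-O4 measuring 1.82 Å at the transition state, on its way to C9-O4 measuring 1.41 Å at the product end of the path. The blind forecast of 1.80 Å for C9-O4 at the transition state was 0.02 Å too short, which counts as a hit. The breaking bond starts with C3-O4 measuring 1.42 Å at the reactant end of the path, and the saddle point shows C3-O4 measuring 2.13 Å at the transition state. On this second distance, the forecast of 2.05 Å for C3-O4 was 0.08 Å too short, which counts as a hit.

How much of the motion across the top belongs to which bond? In the calculation, of the stretching of the two forming and breaking bonds in the imaginary mode, C9-O4 makes up 69%.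

For the energy a convention is needed: barriers are counted from the minimum at the reactant end of the path; unless something else is named they are given in electronic energy, in the gas phase, at M06-2X/def2-TZVP//B3LYP-D3(BJ)/def2-SVP. The other two levels give a 65.3 kcal/mol barrier in electronic energy above the minimum at the reactant end of the path at B3LYP-D3(BJ)/def2-SVP in the gas phase and a 63.9 kcal/mol barrier in electronic energy above the minimum at the reactant end of the path at ωB97M-V/def2-TZVP//B3LYP-D3(BJ)/def2-SVP in the gas phase. The end point of the path lies at a reaction energy of 44.6 kcal/mol in electronic energy between the minima at the two ends of the path at M06-2X/def2-TZVP//B3LYP-D3(BJ)/def2-SVP in the gas phase. The climb itself comes out as a 67.2 kcal/mol barrier in electronic energy above the minimum at the reactant end of the path at M06-2X/def2-TZVP//B3LYP-D3(BJ)/def2-SVP in the gas phase. As to that height, the blind forecast of 52.0 kcal/mol for the barrier in electronic energy above the minimum at the reactant end of the path at M06-2X/def2-TZVP//B3LYP-D3(BJ)/def2-SVP in the gas phase was 15.2 kcal/mol too low.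

What remains is how far along the saddle point sits. One note on terms: bond orders are Wiberg bond orders in the IAO basis and charges are IAO charges, at B3LYP-D3(BJ)/def2-SVP. Bond by bond, C9-O4 has made 41% of its change in bond order at the transition state, while C3-O4 has made 75% of its change in bond order. Averaged, the two forming and breaking bonds have made 58% of their change in bond order on average. Regarding the position of the saddle point, the blind forecast that the transition state would be late does not hold: this is a central transition state.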